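I have this lactam with a silicon group on its ring nitrogen: which bonds change in this step, and how high is its barrier?

Start from the drawing, `C[Si:6](C)(C)[N:4]1CC[C@@H](C(F)F)[C:5]1=[O:2]>>C[Si:6](C)(C)[O:2][C:5]1=[N:4]CC[C@H]1C(F)F`: N4 carries a trimethylsilyl group, and its silicon, Si6, bears three methyl groups besides N4. Beside N4 in the ring stands C5, the carbonyl carbon, with O2 doubly bonded to it. As drawn, from left to right, this step is a 1,3-shift of a silyl group from nitrogen to oxygen.

Now take the reactant atom by atom. It is a lactam with a five-membered ring, made up of N4, C5, the ring carbon that bears the difluoromethyl group, and two methylene carbons. N4 has three single bonds, to Si6, to C5 and to a methylene carbon, and it carries no hydrogen. The neighbours of C5 are N4, O2 and the ring carbon with the difluoromethyl group. That ring carbon is a stereocentre with one hydrogen. Both fluorine atoms are on the carbon outside the ring, so neither is bonded to a reacting atom.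

Four bonds change. Si6-O2 forms and Si6-N4 breaks. N4-C5 rises to a double bond, and C5-O2 drops to a single bond. The drawing shows no formal charge on either side of the arrow.

The product is a cyclic silyl imidate, with the ring still five-membered. N4 now bears no silicon and is doubly bonded to C5, while O2 links C5 to the trimethylsilyl group. The carbon with the difluoromethyl group keeps its four neighbours.

Both barriers are electronic energies in the gas phase, counted from the reactant at its lowest located minimum, on geometries from B3LYP-D3(BJ)/def2-SVP. At M06-2X/def2-TZVP this step's barrier is 27.6 kcal/mol, at ωB97M-V/def2-TZVP 25.6 kcal/mol: a move by -2.0 kcal/mol. The class's own record, 92 steps computed alike: a median move of -1.3 kcal/mol, eight of ten from -1.7 kcal/mol to -0.8 kcal/mol: this step lies under the lower end of that span. For a next step of this class computed alike: add the class's median to the barrier at M06-2X/def2-TZVP and allow for 0.5 kcal/mol: in eight of ten or more of these steps the sum lay that near the barrier at ωB97M-V/def2-TZVP. For this step the sum did not come within the allowance: 26.3 kcal/mol, 0.7 kcal/mol from its barrier at ωB97M-V/def2-TZVP; taken as it is, the barrier at M06-2X/def2-TZVP misses that at ωB97M-V/def2-TZVP by 2.0 kcal/mol; this step is one of the 92 steps counted.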